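`O=[CH:8][NH:7]C[C:1]#[CH:3]>>O=[CH:8]/[CH:3]=[C:1]1/C[NH:7]1` Of the three places on the path, is the amide nitrogen of the formamide group most negative at the transition state? The starting material is a formamide whose nitrogen bears a propargyl group with a terminal alkyne. The product is a three-membered ring of nitrogen and two carbons, with an exocyclic double bond that ends in an aldehyde. C8-C3 forms, N7-C1 forms and C8-N7 breaks.

Atom by atom, the IAO charge, at B3LYP-D3(BJ)/def2-SVP, in e at the reactant end of the path, then at the transition state, then at the product end: C8 0.31, 0.29, 0.24; N7 -0.32, -0.44, -0.32; C1 -0.04, 0.07, 0.17; C3 -0.22, -0.21, -0.29. N7 is the nitrogen that sits between the formyl carbon and the methylene group, and at the transition state N7 is more negative than at the reactant end of the path, by 0.12 e, and than at the product end, by 0.12 e. C1 is the inner carbon of the alkyne, the one attached to the methylene group; the largest shift toward positive charge among the labelled atoms on the way to the transition state is C1's: 0.11 e.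

Bond by bond, the Wiberg order (IAO basis, at B3LYP-D3(BJ)/def2-SVP) at the reactant end of the path, the transition state, the product end: C8-C3 0.00, 0.70, 1.10; N7-C1 0.02, 0.36, 1.18; C8-N7 1.23, 0.52, 0.02; C1-C3 2.89, 2.13, 1.65. C8-C3 joins the formyl carbon to the terminal carbon of the alkyne, N7-C1 closes the small ring, and at the transition state C8-C3, which forms, has gone through 64% of its change in bond order, the most among the bonds that form or break, and N7-C1, which forms, through 30%, the least. The synchronicity at the transition state is 0.79: it is counted only over the bonds that form or break (C8-C3, N7-C1 and C8-N7), not over those that only change their order, and 1 would mean that all of them have gone through the same share of their change in bond order. The Wiberg orders of an atom's own changing bonds, summed at the reactant end of the path, then at the transition state, then at the product end: N7 (N7-C1 and C8-N7): 1.25, 0.88, 1.20, with its lowest value at the transition state; C1 (N7-C1 and C1-C3): 2.91, 2.49, 2.83, with its lowest value at the transition state. Where a labelled atom with two or more changing bonds is more negative at the transition state than at either end of the path, the sum of these bonds' orders is lowest at the transition state, by 0.10 or more against both ends, in 95 of every 100 such atoms in the steps computed for this set as this one was, neither lowest nor highest by that much in 5, and highest in 0; N7 belongs to the 95 with the lowest sum at the transition state. For this transfer of the formyl group from nitrogen to the alkyne terminus, through a ring of four reacting atoms at the transition state, the calculation finds an 86.3 kcal/mol barrier in electronic energy above the minimum at the reactant end of the path at ωB97M-V/def2-TZVP//B3LYP-D3(BJ)/def2-SVP in the gas phase.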